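`C[C:7]#[N+:9][S-:3].CC(C)(C)[C:2]#[CH:6]>>CC(C)(C)[c:2]1[c:7](C)[n:9][s:3][cH:6]1`

`Brc1ccc([C:7]#[N+:9][S-:3])cc1.CC(C)(C)[C:2]#[CH:6]>>CC(C)(C)[c:2]1[c:7](-c2ccc(Br)cc2)[n:9][s:3][cH:6]1`

Each of the two reactions drawn here, read from left to right, is a 1,3-dipolar cycloaddition of a nitrile sulfide to an alkyne.

The methyl member and the 4-bromophenyl member share one alkyne: a terminal alkyne whose triple bond C2-C6 has a tert-butyl group on C2 and a hydrogen on C6. They also share the reacting chain of the nitrile sulfide, made up of C7, N9 and S3, in which C7 is triply bonded to N9, N9 carries a formal positive charge and S3 a formal negative charge. In both reactions two bonds form, C7-C2 and S3-C6, and the drawing marks no bond as breaking. The triple bonds C7-N9 and C2-C6 are drawn as ring bonds in the products, and the sulfur-nitrogen bond stays in place. The one group that differs stands on C7: a methyl group in the methyl member, and in the 4-bromophenyl member a benzene ring attached through the ring carbon opposite the bromine. This group sits directly on an atom that gains a bond. Each product is an isothiazole, a five-membered ring of three carbons, one nitrogen and one sulfur. Around that ring the atoms run S3, N9, C7, C2, C6, with C6 bonded back to S3. The tert-butyl group on C2 stands next to the varied group on C7, and the hydrogen stays on C6, next to the sulfur.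

Both members' barriers are counted from the separated molecules; gaps of 1.0 kcal/mol or less are left uncalled; the numbers compared are electronic energies in the gas phase; the geometries come from B3LYP-D3(BJ)/def2-SVP for both levels. For the methyl member the barrier at B3LYP/def2-SVP is 20.1 kcal/mol, for the 4-bromophenyl member it is 22.4 kcal/mol: the two lie 2.3 kcal/mol apart, and the methyl member has the lower barrier. The barriers at B3LYP-D3(BJ)/def2-SVP are 12.2 kcal/mol for the methyl member and 12.3 kcal/mol for the 4-bromophenyl member, a gap of 0.1 kcal/mol: too close to call. Between B3LYP/def2-SVP and B3LYP-D3(BJ)/def2-SVP the two barriers move by -7.9 kcal/mol (the methyl member) and -10.1 kcal/mol (the 4-bromophenyl member); the gap between the two, counted as the 4-bromophenyl member's barrier less the methyl member's, changes from +2.3 kcal/mol to +0.1 kcal/mol, by 2.2 kcal/mol. Taking the counted pairs of the class together, 312 pairs of 247 reactions, a gap moves by 0.3 kcal/mol in the median where a barrier moves by 7.7 kcal/mol (sizes alone), and by 0.8 kcal/mol or less in eight pairs of ten; counted over the 111 pairs whose gap is called at B3LYP/def2-SVP: the same order at B3LYP-D3(BJ)/def2-SVP in 79, the other order in 5, too close to call in 27; this pair is one of those counted. Turning to a further pair of the class, the gap at B3LYP/def2-SVP stands for the gap at B3LYP-D3(BJ)/def2-SVP, give or take 0.8 kcal/mol in eight cases of ten; a barrier by itself moves by 7.7 kcal/mol in the median, at least twice as far as a gap (0.3 kcal/mol); the 0.8 kcal/mol comes from the spread of the gaps' moves and holds nothing of the error of either level. This pair's own move of the gap, 2.2 kcal/mol, lies beyond the 0.8 kcal/mol of eight in ten; the methyl member has the lower barrier at B3LYP/def2-SVP; at B3LYP-D3(BJ)/def2-SVP the two are too close to call.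

How often such an estimate holds was counted on some computed cases of the class; for further cases it may hold less often.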